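`O=c1o[cH:7][cH:4][cH:1][c:3]1C(F)(F)F.COB(OC)[C:2]#[CH:6]`

Two bonds have to be made, C3-C2 and C7-C6, and no bond has to be broken outright: `O=c1o[cH:7][cH:4][cH:1][c:3]1C(F)(F)F.COB(OC)[C:2]#[CH:6]>>COB(OC)[C:2]1=[CH:6][C@H:7]2OC(=O)[C@:3]1(C(F)(F)F)[CH:1]=[CH:4]2`. The step drawn here, read from left to right, is a Diels-Alder reaction of a 2-pyrone with an alkyne.

The pyrone, `O=c1o[cH:7][cH:4][cH:1][c:3]1C(F)(F)F`, is a six-membered ring of five carbons and one oxygen. Going round it from the ring oxygen, the atoms are C7, C4, C1 and C3, and then the carbonyl carbon, which closes back onto the oxygen. C7 carries one hydrogen and is bonded directly to the ring oxygen. C4 and C1 each carry one hydrogen. C3 carries the trifluoromethyl group and is bonded directly to the carbonyl carbon. The pyrone therefore reacts at the two ends of the four-carbon run C3, C1, C4, C7: one end stands beside the ring oxygen, and the other stands beside the carbonyl group and bears the trifluoromethyl group.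

The alkyne, `COB(OC)[C:2]#[CH:6]`, has two carbons joined by a triple bond. C2 carries a boron atom, and that boron carries two methoxy groups. C6 carries one hydrogen.

The pairing can be read straight from the drawing. C3-C2 joins the carbon with the trifluoromethyl group to the carbon with boron. C7-C6 joins the carbon beside the ring oxygen to the alkyne carbon with hydrogen.

The other bonds of the reacting atoms adjust to this. In the pyrone, C3-C1 and C4-C7 each drop to a single bond, and C1-C4 rises to a double bond. In the alkyne, C2-C6 drops to a double bond.

The product is `COB(OC)[C:2]1=[CH:6][C@H:7]2OC(=O)[C@:3]1(C(F)(F)F)[CH:1]=[CH:4]2`. C3 and C7 are now the two carbons where three links meet, and each link has two atoms: C2 and C6 with their double bond, C1 and C4 with theirs, and the carbonyl carbon and the ring oxygen. C3 now has four bonds to non-hydrogen neighbours: the trifluoromethyl carbon, the carbonyl carbon, C1 and C2. C7 keeps its hydrogen and is bonded to the ring oxygen, C4 and C6. The boron with its two methoxy groups stays on C2, which now stands next to C3.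

Energies are electronic, at B3LYP-D3(BJ)/def2-SVP in the gas phase, counted from the complex of the two partners; how far a bond has come means the share made of its change in Wiberg bond order between the path's two ends. 23.3 kcal/mol up to the saddle point, -22.4 kcal/mol from end to end of the path. The saddle point has C3-C2 at 2.61 Å (bond order 0.22) and C7-C6 at 1.94 Å (bond order 0.48). 36%: so far, on the mean, the two forming bonds have come at the saddle point; over 234 steps of the class, computed alike, the median is 33%, and the middle eight tenths run from 31% to 35%: this step lies at the upper edge of that span, within a point of its end. These steps split at their median reaction energy, -32.0 kcal/mol: the more downhill half has its saddle points at a median of 32%, the other half at 34%: in this class the bonds have come less far at the saddle points of the more downhill steps; this step is of the less downhill half. Taken class by class, 159 classes computed alike: the classes' saddle points lie at a median of 26% in the third with the most downhill median reaction energies (-108.0 kcal/mol to -34.6 kcal/mol), 39% in the middle third, 51% in the third at the uphill end (-9.5 kcal/mol to +38.3 kcal/mol); this step's class, at -32.0 kcal/mol, belongs to the middle third; for related steps textbooks know this direction, the more downhill the earlier the saddle point, as the Hammond postulate. Within 2 points of the median of this step's class: there lie eight of ten or more of its steps, and so much a next step of the class has to allow for; less far the more downhill that next step is.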